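Which bonds change between the labelled atoms in this step, and what do those atoms carry? The step as drawn is `C[N:7]1[C:5](=[O:3])[C:4](=O)[C:6](Cl)=[C:1]1c1ccccc1F>>C/[N:7]=[C:1](\c1ccccc1F)[C:6](Cl)=[C:4]=O.[C-:5]#[O+:3]`. As drawn, from left to right, this step is a loss of carbon monoxide from a pyrrole-2,3-dione to an imidoylketene.

The reactant is a five-membered ring of one nitrogen and four carbons. N7 carries a methyl group and stands between C5 and C1. C5 is a carbonyl carbon, doubly bonded to O3, and C4 beside it is a carbonyl carbon as well. C6 carries chlorine. C1 carries a phenyl ring with fluorine ortho to the point of attachment, and C6 and C1 share the one carbon-carbon double bond of the five-membered ring. Two bonds break: N7-C5 and C5-C4. Both belong to C5, which leaves with O3 as carbon monoxide, drawn with a formal minus charge on C5 and a formal plus charge on O3. The C5-O3 bond is double in the reactant and triple in carbon monoxide. The ring opens with this loss, and the open chain runs from N7 through C1 and C6 to C4. N7-C1 rises to a double bond. C6-C1 drops to a single bond. C4-C6 rises to a double bond. The open product has two cumulated double bonds at C4, one to C6 and one to oxygen.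

The barriers told here are electronic energies, all at B3LYP-D3(BJ)/def2-SVP; a solvent model enters by single points alone, on the geometries optimised in the gas phase; the zero of every barrier is the reactant at its lowest located minimum. This step has a barrier of 55.3 kcal/mol in a conductor-like polarizable continuum model of acetonitrile and one of 57.1 kcal/mol in the SMD (solvation model based on density) continuum model of acetonitrile: a change of +1.8 kcal/mol. In the class as counted, 245 steps, a median shift of +1.6 kcal/mol is found, and a span of +1.3 kcal/mol to +1.9 kcal/mol for eight of ten; this step, itself counted, lies within that span. Should a further step of the class come up, add 1.6 kcal/mol to its barrier in the conductor-like model of acetonitrile to estimate the one in the SMD model of acetonitrile; that estimate has a margin of 0.3 kcal/mol, the span's greatest distance from the median; the margin speaks of the shift alone and leaves open whether either model is right. For the step at hand, 55.3 kcal/mol plus 1.6 kcal/mol gives 56.9 kcal/mol; in the SMD model of acetonitrile the calculation finds 57.1 kcal/mol, and that leaves 0.2 kcal/mol, inside the margin; without the 1.6 kcal/mol of the rule the gap is 1.8 kcal/mol.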